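Four bonds have to change in `N#Cc1cccc([C@H:4]2[CH2:2][CH:7]=[N:3]2)c1>>N#Cc1cccc(/[CH:4]=[N:3]\[CH:7]=[CH2:2])c1`. C2-C4 breaks, and it is the one bond lost outright. C2-C7 rises to a double bond. N3-C4 rises to a double bond. C7-N3 drops to a single bond. The left side is a four-membered ring of three carbons and one nitrogen. The right side is an open chain of the same four atoms, with a double bond at each end. The benzene ring with its cyano group stands on C4 on both sides, and its bonds are absent from the list of those that change. C2 is a methylene carbon on both sides, and C4 and C7 each keep their one hydrogen, so no hydrogen moves. As drawn, from left to right, this step is a four-electron ring opening of a 1-azetine.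

The saddle point between these two structures and the minima on both sides were optimised at B3LYP-D3(BJ)/def2-SVP in gas phase. Every other level in this discussion is a single point on those geometries, with the structures left as they are. Barriers are counted from the reactant at its lowest located minimum; unless something else is named they are given in electronic energy, in the gas phase, at B3LYP-D3(BJ)/def2-SVP. What does going from the geometry's own level to B3LYP/def2-SVP do to the barrier? What does going to ωB97X-D/def2-TZVP do? And how high is the barrier at each level?

One single point keeps the basis set of the geometry's level. In electronic energy in the gas phase, the change from B3LYP-D3(BJ)/def2-SVP to B3LYP/def2-SVP//B3LYP-D3(BJ)/def2-SVP moves the barrier, counted from the reactant at its lowest located minimum, by 0.7 kcal/mol, which counts as about the same. The next level differs in both functional and basis set. In electronic energy in the gas phase, the change from B3LYP-D3(BJ)/def2-SVP to ωB97X-D/def2-TZVP//B3LYP-D3(BJ)/def2-SVP raises the barrier, counted from the reactant at its lowest located minimum, by 5.3 kcal/mol. The barriers themselves come next. On the geometries optimised at B3LYP-D3(BJ)/def2-SVP, the saddle point's and those of the minima on both sides, the barrier in electronic energy above the reactant at its lowest located minimum in the gas phase comes to 34.8 kcal/mol at B3LYP-D3(BJ)/def2-SVP, 35.9 kcal/mol at B3LYP/6-31G(d), 35.5 kcal/mol at B3LYP/def2-SVP and 40.2 kcal/mol at ωB97X-D/def2-TZVP.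

And the two ends of the step, the ring and the open chain: how do they stand against each other? Between these two structures the calculation has a reaction energy in electronic energy between the separate, relaxed molecules of the two sides at B3LYP-D3(BJ)/def2-SVP in the gas phase that comes to -7.9 kcal/mol. Beside it stands a reaction energy in electronic energy between the separate, relaxed molecules of the two sides at B3LYP/6-31G(d)//B3LYP-D3(BJ)/def2-SVP in the gas phase that comes to -7.2 kcal/mol. Then comes a reaction energy in electronic energy between the separate, relaxed molecules of the two sides at B3LYP/def2-SVP//B3LYP-D3(BJ)/def2-SVP in the gas phase that comes to -7.9 kcal/mol. The fourth value is a reaction energy in electronic energy between the separate, relaxed molecules of the two sides at ωB97X-D/def2-TZVP//B3LYP-D3(BJ)/def2-SVP in the gas phase that comes to -2.6 kcal/mol.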